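`C[C:1](=[CH2:7])[CH2:3][O:2][S@:4](C)=O`

Which atoms change partners in this step, and what sits on them? Let us look at the drawing, where one methyl group sits on C1 and another sits on S4: `C[C:1](=[CH2:7])[CH2:3][O:2][S@:4](C)=O>>C[C:1]([CH2:7][S@@:4](C)(=O)=[O:2])=[CH2:3]`. The step drawn here, read from left to right, is a [2,3] rearrangement of an allyl sulfinate to an allyl sulfone.

Take the left side atom by atom. C1 is joined by a double bond to the methylene carbon C7 and by a single bond to the methylene carbon C3. C3 is bonded to O2, and O2 is bonded to S4, which also carries one doubly bonded oxygen atom. On the right side, C3 is the terminal methylene carbon of the alkene, and C7 is the methylene carbon between C1 and S4. C7-S4 is the new bond, and C3-O2 is lost. C1-C3 rises to a double bond, and C7-C1 drops to a single bond. O2-S4 rises to a double bond. S4 then bears two doubly bonded oxygen atoms.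

The comparison is of electronic energies in the gas phase; reaction energies are differences between the reactant and the product, each at its lowest located minimum; the geometries come from B3LYP-D3(BJ)/def2-SVP and stay the same at both levels. This step's reaction energy reads 2.7 kcal/mol at B3LYP-D3(BJ)/def2-SVP and -12.0 kcal/mol at B3LYP-D3(BJ)/def2-TZVP; that is a shift of -14.7 kcal/mol; so the reaction energy changes sign with the level. In this class, with 97 steps counted, the shift has its median at -14.5 kcal/mol; -15.4 kcal/mol to -13.2 kcal/mol holds eight of ten; this step, one of those counted, lies inside that span. On a further step of the class, take 14.5 kcal/mol off its reaction energy at B3LYP-D3(BJ)/def2-SVP to estimate the one at B3LYP-D3(BJ)/def2-TZVP, give or take 1.3 kcal/mol (how far the span above reaches from its median); it is the shift's spread that the margin measures: how near either level comes to the true value is another matter. On this step: 2.7 kcal/mol less 14.5 kcal/mol gives -11.8 kcal/mol; at B3LYP-D3(BJ)/def2-TZVP the calculation gives -12.0 kcal/mol; the difference, 0.2 kcal/mol, is inside the margin.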